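`CS[C:1]([O:2][C@@H:3](CC(=O)C(F)(F)F)[CH2:4]C)=[S:7]>>C/[CH:4]=[CH:3]\CC(=O)C(F)(F)F.CS[C:1](=[O:2])[SH:7]`

`COC(=O)CC[C@@H:3]([CH2:4]C)[O:2][C:1](SC)=[S:7]>>COC(=O)CC/[CH:3]=[CH:4]\C.CS[C:1](=[O:2])[SH:7]`

The two reactions drawn here belong to one class: read from left to right, each is a Chugaev elimination.

One group separates the two reactants: the trifluoroacetyl member carries a trifluoroacetyl group where the (methoxycarbonyl)methyl member carries a (methoxycarbonyl)methyl group. Each reactant is a methyl xanthate of a secondary alcohol. C1 bears a methylsulfanyl group, a double bond to S7 and a single bond to O2, and O2 is bonded to C3. C3 has one hydrogen and two carbon neighbours: C4 and a methylene carbon. C4 is the methylene of an ethyl group and carries H4.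

The changed group sits on the methylene carbon next to C3, so it is on no reacting atom, and none of its own bonds changes. In the trifluoroacetyl member that methylene is bonded to a ketone carbonyl carbon bearing a trifluoromethyl group. In the (methoxycarbonyl)methyl member it is bonded to a second methylene, which ends in a methyl ester.

The bond changes are the same in both members. S7 picks up H4: the H4-S7 bond forms, while C4-H4 breaks and C3-O2 breaks. C3-C4 rises to a double bond, O2-C1 rises to a double bond, and C1-S7 drops to a single bond. At the transition state, C1, O2, C3, C4, H4 and S7 form a ring of six atoms.

Each reaction gives two products. One is an alkene, drawn with the methyl group on C4 and the chain on C3 cis across the double bond, and with the changed group still in that chain. The other is the same in both members: a methyl dithiocarbonate, with O2 double-bonded to C1 and the former H4 on S7.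

A gap is called only where it is larger than 1.0 kcal/mol; each structure is the one optimised in the gas phase, with the solvent model added by a single-point calculation; the kind of energy and the level stay the same throughout: electronic energy, at B3LYP-D3(BJ)/def2-SVP; for either member a barrier is the height above the reactant at its lowest located minimum.

The barriers in the gas phase are 37.9 kcal/mol for the trifluoroacetyl member and 36.3 kcal/mol for the (methoxycarbonyl)methyl member: the two lie 1.6 kcal/mol apart, and the (methoxycarbonyl)methyl member has the lower barrier.

The trifluoroacetyl member's barrier stands at 35.0 kcal/mol and the (methoxycarbonyl)methyl member's at 34.9 kcal/mol in a conductor-like polarizable continuum model of acetonitrile; at 0.1 kcal/mol apart the two are too close to call.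

The change from the gas phase to the conductor-like model of acetonitrile moves the trifluoroacetyl member's barrier by -2.9 kcal/mol and the (methoxycarbonyl)methyl member's by -1.4 kcal/mol; taken as the (methoxycarbonyl)methyl member's barrier less the trifluoroacetyl member's, the gap is -1.6 kcal/mol in the gas phase and -0.1 kcal/mol in the conductor-like model of acetonitrile, a move of 1.5 kcal/mol.

Over 117 counted pairs, made of 137 reactions of this class, the same change of medium moves a barrier by 1.6 kcal/mol in the median and a pair's gap by 0.6 kcal/mol, sizes without sign; eight of ten gaps move by 1.4 kcal/mol or less; of the 85 pairs whose gap is called in the gas phase, the order in the conductor-like model of acetonitrile is the same in 73, the reverse in none and too close to call in 12; this pair is one of those counted.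

Should a further pair of this class come up, take the gap in the gas phase as the estimate of the gap in the conductor-like model of acetonitrile, usually to within 1.4 kcal/mol; a single barrier is another matter: its median move, 1.6 kcal/mol, is at least twice the gap's, 0.6 kcal/mol; these numbers leave aside how near the continuum model comes to the truth.

For this pair the gap's move is 1.5 kcal/mol: beyond the 1.4 kcal/mol that covers eight cases of ten; the (methoxycarbonyl)methyl member has the lower barrier in the gas phase; in the conductor-like model of acetonitrile the two are too close to call.

How often such an estimate holds was counted on some computed cases of the class; for further cases it may hold less often.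

Outside that comparison, on the same geometries, the more reliable ωB97M-V/def2-TZVP gives gas-phase barriers of 45.1 kcal/mol for the trifluoroacetyl member and 41.1 kcal/mol for the (methoxycarbonyl)methyl member. In acetonitrile, by the same solvent shifts as above, they become 42.2 kcal/mol for the trifluoroacetyl member and 39.7 kcal/mol for the (methoxycarbonyl)methyl member, so there the (methoxycarbonyl)methyl member has the lower barrier.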